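The ethylthio member: `CCS/[CH:7]=[CH:5]/[CH:1]=[CH2:3].C[N:2]=[O:6]>>CCS[C@H:7]1[CH:5]=[CH:1][CH2:3][O:6][N:2]1C`

The hydrogen member: `[CH2:7]=[CH:5][CH:1]=[CH2:3].C[N:2]=[O:6]>>C[N:2]1[CH2:7][CH:5]=[CH:1][CH2:3][O:6]1`

Read from left to right, both reactions drawn here are of one class: each is a hetero-Diels-Alder reaction of a diene with a heterodienophile.

Same in both: the partner is nitrosomethane, with a methyl group on N2 and a double bond between N2 and O6. Same again: the other partner has a chain of four carbons, with double bonds between C7 and C5 and between C1 and C3, and a single bond between C5 and C1. C3 is a methylene end in both. Two bonds form in each reaction, C7-N2 and C3-O6, and these close the ring. No bond breaks as drawn. N2-O6 drops to a single bond, C7-C5 drops to a single bond, C1-C3 drops to a single bond, and C5-C1 rises to a double bond.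

The one change is the group on C7. In the ethylthio member, C7 carries a sulfur atom with an ethyl chain on it, plus one hydrogen. In the hydrogen member, a hydrogen stands in that place, and C7 is a methylene end. The varied group sits directly on a reacting atom, the carbon that takes the new bond to N2.

Each product is a ring of six atoms: O6, N2, C7, C5, C1 and C3. The methyl group stays on N2, and the ring double bond lies between C5 and C1. The ethylthio member's product has the ethylthio group on C7, drawn as a stereocentre beside N2; the hydrogen member's product has a methylene group there.

Either member's barrier starts from the separated molecules; no structure is optimised anew for either level: the geometries are those of B3LYP-D3(BJ)/def2-SVP; the kind of energy and the medium stay the same throughout: electronic energy, in the gas phase; gaps of 1.0 kcal/mol or less are left uncalled. Each member's transition state is the exo one; the endo paths are not compared here.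

At B3LYP/def2-SVP the barrier is 19.7 kcal/mol for the ethylthio member and 17.3 kcal/mol for the hydrogen member; the gap is 2.4 kcal/mol, and the lower barrier is the hydrogen member's.

At B3LYP-D3(BJ)/def2-SVP one finds a barrier of 10.5 kcal/mol for the ethylthio member and of 11.6 kcal/mol for the hydrogen member; the gap is 1.1 kcal/mol, and the lower barrier is the ethylthio member's.

The ethylthio member's barrier moves by -9.2 kcal/mol from B3LYP/def2-SVP to B3LYP-D3(BJ)/def2-SVP, the hydrogen member's by -5.7 kcal/mol: the gap (the hydrogen member's barrier less the ethylthio member's) goes from -2.4 kcal/mol to +1.1 kcal/mol and so moves by 3.5 kcal/mol.

For the 509 pairs counted in this class, which 516 reactions make up, a gap moves by 0.3 kcal/mol in the median where a barrier moves by 7.2 kcal/mol (sizes alone), and by 0.8 kcal/mol or less in eight pairs of ten; where the gap is called at B3LYP/def2-SVP, in 349 pairs, the order holds at B3LYP-D3(BJ)/def2-SVP in 322, turns in 2 and is too close to call in 25; this pair is one of those counted.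

As for a further pair of this class, what the gap is at B3LYP/def2-SVP serves as the estimate at B3LYP-D3(BJ)/def2-SVP, and eight of ten stay within 0.8 kcal/mol of that; the barriers themselves move at least twice as far: 7.2 kcal/mol in the median against 0.3 kcal/mol; how true either level is lies outside these numbers.

The gap of this pair moves by 3.5 kcal/mol, which lies beyond the 0.8 kcal/mol that covers eight cases of ten; the order of the two turns round, from the hydrogen member as the lower at B3LYP/def2-SVP to the ethylthio member at B3LYP-D3(BJ)/def2-SVP.

How often such an estimate holds was counted on some computed cases of the class; for further cases it may hold less often.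

On the same geometries the more reliable ωB97M-V/def2-TZVP gives barriers of 20.6 kcal/mol for the ethylthio member and 21.9 kcal/mol for the hydrogen member.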